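`C[N+:1](=[CH2:8])[N-:9]C(=O)C(F)(F)F.CC(=O)[C:6](C)=[CH2:5]>>CC(=O)[C@@:6]1(C)[N:9](C(=O)C(F)(F)F)[N:1](C)[CH2:8][CH2:5]1`

`C[N+:1](=[CH2:8])[N-:9]C(=O)C(F)(F)F.CS(=O)(=O)[C:6](C)=[CH2:5]>>CS(=O)(=O)[C@:6]1(C)[N:9](C(=O)C(F)(F)F)[N:1](C)[CH2:8][CH2:5]1`

Taken from left to right as drawn, each of the two reactions is a 1,3-dipolar cycloaddition of an azomethine imine to an alkene.

Both the acetyl member and the methylsulfonyl member hold the same azomethine imine on the left-hand side, `C[N+:1](=[CH2:8])[N-:9]C(=O)C(F)(F)F`. Its N1 carries a methyl group and a positive formal charge and is double-bonded to the methylene carbon C8; N1 is also singly bonded to N9, which carries a negative formal charge and a trifluoroacetyl group. The second molecule on the left-hand side is an alkene, `CC(=O)[C:6](C)=[CH2:5]` in the acetyl member and `CS(=O)(=O)[C:6](C)=[CH2:5]` in the methylsulfonyl member, with the methylene carbon C5 double-bonded to C6 and a methyl group on C6. The right-hand side of each reaction is one molecule, `CC(=O)[C@@:6]1(C)[N:9](C(=O)C(F)(F)F)[N:1](C)[CH2:8][CH2:5]1` in the acetyl member and `CS(=O)(=O)[C@:6]1(C)[N:9](C(=O)C(F)(F)F)[N:1](C)[CH2:8][CH2:5]1` in the methylsulfonyl member, with no formal charges and a five-membered ring of C6, N9, N1, C8 and C5. Two bonds form: C8-C5 and N9-C6. C8-N1 drops to a single bond, and C5-C6 drops to a single bond. The one group that is changed is the group on C6: an acetyl group, joined through its carbonyl carbon, in the acetyl member, and a methylsulfonyl group, joined through sulfur, in the methylsulfonyl member. On the left-hand side this group sits on C6, an atom of the double bond C5-C6. On the right-hand side it sits on the same atom, now a ring carbon bonded to both N9 and C5.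

Either member's reaction energy is a difference between the separate, relaxed molecules of the two sides: right-hand side less left-hand side; two reaction energies within 1.0 kcal/mol of each other are too close to call; otherwise the more negative one is named as the lower; what is compared throughout is the reaction energy at B3LYP-D3(BJ)/def2-SVP in the gas phase; the same structures, optimised at B3LYP-D3(BJ)/def2-SVP, are used for both kinds of energy, and the harmonic frequencies come from that level; each free energy is that of ideal gases at 1 atm and 298.15 K; a product that is one molecule has less free motion than the two reactants had, and only the free energy counts that loss of entropy.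

In electronic energy the reaction energy of the acetyl member is -43.1 kcal/mol and that of the methylsulfonyl member -50.8 kcal/mol: the methylsulfonyl member is lower in reaction energy by 7.7 kcal/mol.

The reaction energies in free energy are -23.1 kcal/mol (the acetyl member) and -30.4 kcal/mol (the methylsulfonyl member); the difference comes to 7.3 kcal/mol, and the lower value belongs to the methylsulfonyl member.

On paper, the methylsulfonyl member's reaction forwards and the acetyl member's backwards add up to an exchange, whose energy is the methylsulfonyl member's reaction energy less the acetyl member's.

From electronic energy to free energy, +20.0 kcal/mol is the shift of the acetyl member's reaction energy and +20.4 kcal/mol that of the methylsulfonyl member's; with its sign, the difference is -7.7 kcal/mol before and -7.3 kcal/mol after the change, 0.4 kcal/mol apart.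

From 303 reactions of this class 288 pairs were formed and counted: a pair's difference changes by a median of 0.5 kcal/mol, against 18.9 kcal/mol for a reaction energy alone, both as sizes; in eight pairs out of ten the change is 0.9 kcal/mol or less; of 200 pairs with a lower member in electronic energy, that member is still the lower in free energy in 175, the other one in none, and the call is too close in 25; this pair is one of the pairs counted for the class.

In the case of one more pair from this class, carry the difference in electronic energy over unchanged; eight times out of ten the difference in free energy lies within 0.9 kcal/mol of that; of the 200 ranked pairs the ranking survives in 175; for a single reaction energy the median shift is 18.9 kcal/mol: at least twice a difference's 0.5 kcal/mol; whether the harmonic treatment is right in itself, these counts do not say.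

This pair: a change of 0.4 kcal/mol in the difference, within the 0.9 kcal/mol that covers eight pairs in ten; in electronic energy as in free energy, the lower reaction energy belongs to the methylsulfonyl member.

How often such an estimate holds was counted on some computed cases of the class; for further cases it may hold less often.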